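`COC(OC)/[CH:8]=[CH:2]\[CH2:5][SiH3:4]`

I need Si4-C8 made and Si4-C5 broken in `COC(OC)/[CH:8]=[CH:2]\[CH2:5][SiH3:4]>>COC(OC)[C@@H:8]([CH:2]=[CH2:5])[SiH3:4]`. The step drawn here, read from left to right, is a 1,3-silyl shift of an allylsilane. I read the drawing now. Si4 is the silicon of a silyl group, and it sits on C5, a methylene carbon. C5 is joined to C2, and C2 is double-bonded to C8. C8 carries the carbon with two methoxy groups. On the right, Si4 sits on C8, C8 keeps that carbon, and C5 is a methylene end. So C5-C2 rises to a double bond and C2-C8 drops to a single bond.

Silicon has to travel from one end of this three-carbon unit to the other. How long are its two contacts at the saddle point? How far has each one come? Where does the saddle point lie between the two ends?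

I take the lengths now. At the start I have an Si4-C5 distance of 1.90 Å at the reactant end of the path. At the other end I have an Si4-C8 distance of 1.92 Å at the product end of the path. The saddle point shows lengths of 2.33 Å for Si4-C8 and 2.34 Å for Si4-C5 at the transition state.

To judge progress I need one definition: by bond order is meant the Wiberg bond order in the IAO basis, by charge the IAO charge, at B3LYP-D3(BJ)/def2-SVP. The two silicon contacts carry Si4-C8 with a bond order of 0.25 at the transition state and Si4-C5 with a bond order of 0.26. I turn to progress. Si4-C8 has made 26% of its change in bond order, and Si4-C5 has made 73% of its change in bond order. At the transition state, Si4-C8 is less advanced than Si4-C5. I now place the saddle point. On average the two forming and breaking bonds stand at 50% of their change in bond order at the transition state, and the saddle point is central.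

What of the three-carbon unit? It shows C5-C2 with a bond order of 1.29 at the transition state and C2-C8 with a bond order of 1.28. Is there one stage or several? The path runs in one stage.

Does silicon change its charge on the way? I compare the same atom at both points: the calculation has 0.64 e on Si4 at the reactant end of the path and 0.75 e on Si4 at the transition state. And C8, the receiving carbon? It carries -0.17 e on C8 at the reactant end of the path and -0.31 e on C8 at the transition state.

Only now the energy. For the climb, energies are given in free energy (harmonic, 1 M) at ωB97M-V/def2-TZVP//B3LYP-D3(BJ)/def2-SVP in the gas phase, unless something else is named, and a barrier is counted from the minimum at the reactant end of the path. How high is it? The calculation gives a barrier in free energy (harmonic, 1 M) above the minimum at the reactant end of the path at ωB97M-V/def2-TZVP//B3LYP-D3(BJ)/def2-SVP in the gas phase that comes to 49.0 kcal/mol. Where does the step end? I land at a 2.4 kcal/mol reaction energy in free energy (harmonic, 1 M) between the minima at the two ends of the path at ωB97M-V/def2-TZVP//B3LYP-D3(BJ)/def2-SVP in the gas phase.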